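`C/[N:7]=[C:2](\c1ccc(F)cc1)[N:6]=[N+:8]=[N-:1]`

One bond has to be made, N7-N1, which joins the nitrogen carrying the methyl group to the end nitrogen of the azide group, and no bond has to be broken outright. In the same step, with the ring drawn in alternating single and double bonds, N7-C2 and N6-N8 each drop to a single bond and C2-N6 rises to a double bond. The whole change, with its labelled atoms, is `C/[N:7]=[C:2](\c1ccc(F)cc1)[N:6]=[N+:8]=[N-:1]>>C[n:7]1[c:2](-c2ccc(F)cc2)[n:6][n:8][n:1]1`.

The starting molecule is `C/[N:7]=[C:2](/[N:6]=[N+:8]=[N-:1])c1ccc(F)cc1`. It is an open chain with a central carbon, C2, and that carbon has three neighbours. One is N7, which carries the methyl group. The second is N6, the inner nitrogen of the azide group. The third is a benzene ring with a fluorine atom para to the point of attachment. The azide group is a run of three nitrogens, N6, N8 and N1, with a formal positive charge on N8 and a formal negative charge on the end atom, N1. Read from one end to the other, the five atoms of the reacting chain are N7, C2, N6, N8 and N1.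

The product is `C[n:7]1[n:1][n:8][n:6][c:2]1-c1ccc(F)cc1`, an isomer of the starting molecule: no atom is gained or lost, and no hydrogen moves. The chain has become a five-membered ring of four nitrogens and one carbon, and the two formal charges are gone. The methyl group stays on N7, now a ring nitrogen. The fluorinated benzene ring stays on C2, the only ring carbon, which lies between N7 and N6. N8 and N1 form the part of the ring that completes the path back to N7, and the fluorine stays para on its benzene ring, outside the new ring.

34 reactions that we have computed ourselves make up a card of this reaction's class: each, as drawn, an azide-tetrazole ring closure, each with a path that joins its two ends; all of them start from an N-methylimidoyl azide. A barrier counts from the minimum at the reactant end of the path; all energies are electronic, at ωB97M-V/def2-TZVP//B3LYP-D3(BJ)/def2-SVP in the gas phase. The card's barriers have a median of 13.8 kcal/mol; eight of ten lie between 13.6 kcal/mol and 14.0 kcal/mol. With each member left out in turn, the median of the others misses its barrier by 0.2 kcal/mol on the mean and comes within two kcal/mol for 100% of them. The card's estimate for this reaction, made without it, comes to 13.8 kcal/mol. The calculation gives a barrier of 13.8 kcal/mol. Among the card's barriers this one lies inside the span that holds eight of ten. The estimate came out exactly right, to the tenth; the card's mean error is 0.2 kcal/mol. At the saddle point, for N7-N1 the card's middle eight tenths run from 2.18 Å to 2.20 Å, the card's estimate is 2.19 Å, the calculated length 2.20 Å. As judged by how far its bonds have changed, the saddle point is early.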